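The forecaster thought first of what the cage would become once opened. In `CC(=O)[CH:1]1[CH:2]2[O:6][C:5]21C` a three-membered carbon ring of C1, C2 and C5 shares its C2-C5 edge with a three-membered ring of C2, O6 and C5. C1 carries an acetyl group and C5 a methyl group. In the product `CC(=O)/[CH:1]=[CH:2]/[C:5](C)=[O:6]` both small rings are gone. C5-C1 breaks and C2-O6 breaks. C1-C2 rises to a double bond, and C5-O6 rises to a double bond. Nothing is added and nothing is transferred; the four reacting atoms form a ring of four.

The forecaster reasoned that the opening of two fused small rings should release much energy. It reasoned further that the open chain should be stabilised by conjugation of both ketone groups with the new alkene. From such a starting point and such an end point the forecaster expected an early transition state, and it expected the two breaking bonds to be only moderately stretched beyond their ring values. The forecaster argued that the barrier should be small for the same reason, and that it should be just enough for the cage to exist as a minimum.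

What has to be known first? The lengths of the two breaking bonds in the cage itself. The calculation gives C5-C1 measuring 1.52 Å at the reactant end of the path and C2-O6 measuring 1.45 Å. How long are they at the saddle point? There the calculation gives lengths of 1.74 Å for C5-C1 and 1.85 Å for C2-O6 at the transition state. Is this saddle point a proper one? It carries a single imaginary frequency of 634i cm-1.

A length alone does not tell how much of a bond remains. A convention is needed for that question: the charges are IAO charges and the bond orders are of Wiberg's kind, in the IAO basis, at B3LYP-D3(BJ)/def2-SVP. With it, the calculation finds that C5-C1 has made 34% of its change in bond order at the transition state, and that C2-O6 has made 33% of its change in bond order. What of the two bonds that are to become double? The calculation gives C1-C2 with a bond order of 1.13 and C5-O6 with a bond order of 1.19. As for the course of the opening, the path runs in one stage.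

How high is the climb, and counted from where? That too needs a convention: unless something else is named, an energy here is an electronic energy at ωB97M-V/def2-TZVP on geometries from B3LYP-D3(BJ)/def2-SVP in the gas phase, and a barrier is counted from the minimum at the reactant end of the path. For the opening of the cage the calculation gives a barrier of 19.9 kcal/mol in electronic energy above the minimum at the reactant end of the path at ωB97M-V/def2-TZVP//B3LYP-D3(BJ)/def2-SVP in the gas phase. For the whole change it gives a reaction energy of -56.0 kcal/mol in electronic energy between the minima at the two ends of the path at ωB97M-V/def2-TZVP//B3LYP-D3(BJ)/def2-SVP in the gas phase.

Now each item can be set against its number. On the place of the saddle point along the path: the blind forecast that the transition state would be early holds: the saddle point is early. On the carbon-carbon bond of the three-membered ring: the blind forecast of 1.85 Å for C5-C1 at the transition state came out 0.11 Å too long, which counts as a hit. On the carbon-oxygen bond: the forecast of 1.95 Å for C2-O6 came out 0.10 Å too long, which counts as a hit. On the height of the climb: the blind forecast of 12.0 kcal/mol for the barrier in electronic energy above the minimum at the reactant end of the path at ωB97M-V/def2-TZVP//B3LYP-D3(BJ)/def2-SVP in the gas phase came out 7.9 kcal/mol too low.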